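Cyclopropyl member: `c1ccc([C:6]2=[N:4][C@H:9](C3CC3)[CH2:7]2)cc1>>c1ccc([C:6](/[N:4]=[CH:9]\C2CC2)=[CH2:7])cc1`. Methoxy member: `CO[C@H:9]1[CH2:7][C:6](c2ccccc2)=[N:4]1>>CO/[CH:9]=[N:4]\[C:6](c1ccccc1)=[CH2:7]`. The pair shown is made of two reactions of a single class: from left to right as drawn, a four-electron ring opening of a 1-azetine each time.

Shared by both members: the left-hand side is a four-membered ring, C6, N4, C9, C7 in that order round the ring. C6 bears a phenyl ring and is double-bonded to N4, C7 is a methylene, and C9 is a stereocentre with one hydrogen and the varied group. The right-hand side of each reaction has no four-membered ring: it is an open chain running C7, C6, N4, C9, with the phenyl ring on C6 and C7 now a terminal methylene.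

Bond changes, the same in both members: C7-C9 is lost. C7-C6 rises to a double bond. N4-C9 rises to a double bond. C6-N4 drops to a single bond. The stereocentre at C9 is gone on the right-hand side.

The one changed group is the one on C9. The cyclopropyl member has a cyclopropyl ring attached there through a ring carbon; the methoxy member has a methoxy group attached there through its oxygen. On the left-hand side this group sits directly on C9, an end of the lost bond C7-C9. On the right-hand side it sits on C9 as well, the carbon end of the new double bond N4-C9.

Neither the kind of energy nor the medium changes: each number is an electronic reaction energy in the gas phase; structures are not part of the comparison: reactants and products are those optimised at B3LYP-D3(BJ)/def2-SVP for both levels; reaction energies are ranked with their signs, the more negative being the lower, and not ranked at 1.0 kcal/mol or less apart; both reaction energies are defined alike: the difference between the reactant and the product, each at its lowest located minimum, with the left-hand side subtracted. The reaction energies at M06-2X/def2-TZVP are -2.2 kcal/mol (the cyclopropyl member) and -4.5 kcal/mol (the methoxy member): a difference of 2.3 kcal/mol, and the methoxy member lies lower. At ωB97M-V/def2-TZVP the cyclopropyl member shows a reaction energy of 0.0 kcal/mol, the methoxy member one of -2.4 kcal/mol: a difference of 2.4 kcal/mol, and the methoxy member lies lower. Run the methoxy member's reaction forwards and the cyclopropyl member's backwards, on paper: the energy of that exchange is the methoxy member's reaction energy less the cyclopropyl member's. From M06-2X/def2-TZVP to ωB97M-V/def2-TZVP, +2.2 kcal/mol is the shift of the cyclopropyl member's reaction energy and +2.1 kcal/mol that of the methoxy member's; that takes the difference from -2.3 kcal/mol to -2.4 kcal/mol: a change of 0.1 kcal/mol. In this class, where 399 pairs of 336 reactions are counted, one reaction energy shifts by 2.1 kcal/mol and a pair's difference by 0.2 kcal/mol (median sizes); in eight pairs out of ten the difference changes by 0.6 kcal/mol at most; for the 296 pairs that can be ranked at M06-2X/def2-TZVP, the ranking at ωB97M-V/def2-TZVP is the same in 273, reversed in none and too close to call in 23; this pair is part of that count. If the pair is a new one of this class, the difference at M06-2X/def2-TZVP serves as the estimate at ωB97M-V/def2-TZVP, to within 0.6 kcal/mol eight times out of ten; of the 296 ranked pairs the ranking survives in 273; the 0.2 kcal/mol of a difference compares with 2.1 kcal/mol for a reaction energy on its own: at least double; agreement between the two settings is counted; the accuracy of either level is a separate matter. This pair's own difference changes by 0.1 kcal/mol between the two settings, within the rule's 0.6 kcal/mol; and the methoxy member keeps the lower reaction energy from M06-2X/def2-TZVP to ωB97M-V/def2-TZVP.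

How often such an estimate holds was counted on some computed cases of the class; for further cases it may hold less often.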